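Let us read the drawing before anything else. The reactant is `CC(C)[NH+:8]([O-:6])[CH:5](C)C`. N8 carries a formal positive charge, one hydrogen and two isopropyl groups, and it is bonded to O6, which carries the formal negative charge. C5 is the central carbon of one of those isopropyl groups: it has two methyl groups and one hydrogen of its own. The product is `CC(C)[NH:8][O:6][CH:5](C)C`, with both formal charges gone and C5 sitting on oxygen.

Which bonds have to change? Only two. C5-N8 breaks, and C5-O6 forms. N8 and O6 are bonded on both sides of the arrow, so the three reacting atoms close a ring of three at the transition state.

What would one expect from the structures alone? The forecaster reasoned that a secondary carbon with two methyl groups could tolerate positive charge as it leaves nitrogen. It reasoned that this should favour a saddle point where the old bond to nitrogen is further gone than the new bond to oxygen is built. The forecaster pictured C5 roughly equidistant from its two partners, and it expected the contact to oxygen to be the longer of the two. On the barrier, the forecaster argued that giving up a strong bond from carbon to nitrogen inside a three-membered arrangement should be costly, and it thought that the secondary carbon would ease that cost somewhat.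

Now we look at the geometry of the saddle point. The calculation gives C5-O6 at 2.00 Å and C5-N8 at 1.91 Å at the transition state. On the forming bond: the forecast of 2.10 Å for C5-O6 was 0.10 Å too long, which counts as a hit. On the breaking bond: the forecast of 2.05 Å for C5-N8 was 0.14 Å too long, which counts as a hit.

How far has each bond come there? A word on the bookkeeping: the charges are IAO charges and the bond orders are of Wiberg's kind, in the IAO basis, at B3LYP-D3(BJ)/def2-SVP on the data set's geometries. The calculation gives a C5-N8 bond order of 0.41 at the transition state and a C5-O6 bond order of 0.35. Counted as shares of the change between the two sides, C5-N8 stands at 55% of its change in bond order, and C5-O6 stands at 32% of its change in bond order. On these two bonds set side by side: the blind forecast that C5-N8 would be further along than C5-O6 at the transition state has the numbers leaning in its favour: they put C5-N8 ahead, though not by enough on every measure for a firm call. On the average of the two: the two forming and breaking bonds have made 43% of their change in bond order on average at the transition state. As to which side the structure looks like, the saddle point is central.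

Where does the charge sit in this three-membered arrangement? The calculation puts a charge of 0.16 e on C5 at the transition state, beside a charge of -0.63 e on O6 and a charge of -0.12 e on N8.

Only now do we ask how high the step stands, and for that we fix the convention: what follows is electronic energy at B3LYP-D3/TZVP in the gas phase wherever nothing else is named, with each barrier counted from the reactant as the data set optimised it on its own. Bond orders and charges are ours, at B3LYP-D3(BJ)/def2-SVP on the geometries of the RGD1 data set; the energies are that set's own, at B3LYP-D3/TZVP; the set assigned the saddle point to this reaction with a trained classifier, and it reports no path followed from it at a DFT level. The calculation gives a barrier of 57.5 kcal/mol in electronic energy at B3LYP-D3/TZVP in the gas phase (above the reactant as the data set optimised it on its own). On that height: the blind forecast of 32.0 kcal/mol for the barrier in electronic energy at B3LYP-D3/TZVP in the gas phase (above the reactant as the data set optimised it on its own) was 25.5 kcal/mol too low. How do the two sides compare? The calculation gives a -13.9 kcal/mol reaction energy in electronic energy at B3LYP-D3/TZVP in the gas phase (between the molecules of the two sides, each as the data set optimised it on its own). For the way back from the product, the calculation gives a reverse barrier in electronic energy at B3LYP-D3/TZVP in the gas phase (above the product as the data set optimised it on its own) that comes to 71.4 kcal/mol.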